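Which bonds change when these two ketenes combine, and what should I allow for in the barrier of that step?

Let us begin with what is drawn, the groups on and next to the reacting atoms: `CC[CH:1]=[C:8]=O.CC(Cl)=[C:7]=[O:5]>>CC[C@H:1]1[C:8](=O)[O:5]/[C:7]1=C(\C)Cl`.

The step drawn here, read from left to right, is a [2+2] cycloaddition of two ketenes to a 4-alkylidene beta-lactone (the diketene type).

One molecule is `CC[CH:1]=[C:8]=O`. Its C1 is the end carbon of the ketene: it bears an ethyl group and one hydrogen, and a double bond joins it to C8. C8 is the middle carbon of that ketene, and its other double bond goes to an oxygen that carries no label.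

The other molecule is `CC(Cl)=[C:7]=[O:5]`, and here C7 is the middle carbon. It has a double bond to O5 on one side and, on the other side, a double bond to an unlabelled end carbon that bears a methyl group and a chlorine atom. The methyl group and the chlorine atom stand next to C7, whereas the ethyl group stands directly on C1.

Now the changes. C1-C7 forms, a new carbon-carbon bond from the end carbon of the ethyl-bearing ketene to the middle carbon of its partner. C8-O5 forms, joining the middle carbon of the ethyl-bearing ketene to the oxygen of the chlorine-bearing one. C1-C8 drops to a single bond. C7-O5 drops to a single bond as well.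

New in the product, `CC[C@H:1]1[C:8](=O)[O:5]/[C:7]1=C(\C)Cl`, is a four-membered ring of C1, C8, O5 and C7, in which C1 is a stereocentre bearing the ethyl group and hydrogen, C8 is the carbonyl carbon of the lactone, and C7 carries the double bond outside the ring.

Counted from the separated molecules: electronic energies, gas phase, geometries from B3LYP-D3(BJ)/def2-SVP throughout.

This step's barrier reads 11.4 kcal/mol at B3LYP-D3(BJ)/def2-SVP and 13.9 kcal/mol at B3LYP-D3(BJ)/def2-TZVP, a move by +2.5 kcal/mol.

The class's own record, 266 steps computed alike: a median move of +2.5 kcal/mol, eight of ten from +1.2 kcal/mol to +3.4 kcal/mol: this step lies inside that span.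

The barrier at B3LYP-D3(BJ)/def2-SVP with the class's median added came within 1.3 kcal/mol of the barrier at B3LYP-D3(BJ)/def2-TZVP in eight of ten or more of these steps: allow for as much on a next step of the class.

For this step the sum is 13.9 kcal/mol and the barrier at B3LYP-D3(BJ)/def2-TZVP 13.9 kcal/mol: 0.0 kcal/mol apart, within the allowance.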